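The reactant is a small chain: an amidine carbon, bearing an imine nitrogen and an amino group, is bonded to a vinylic carbon that also carries a terminal methylene and a nitroso group. The whole step is `[H]/N=[C:4](\N)[C:9](=C)[N:3]=[O:7]>>[H]/N=[C:4](\N)[N+:3]([O-:7])=[C:9]=C`. As drawn, C4-N3 forms and C4-C9 breaks, which leaves the amidine group on the nitrogen of what was the nitroso group.

The IAO charges on the labelled atoms, at B3LYP-D3(BJ)/def2-SVP, in e, each at the reactant end of the path, at the transition state and at the product end: O7 -0.27, -0.43, -0.52; N3 0.07, 0.11, 0.22; C4 0.25, 0.31, 0.33; C9 0.04, 0.14, 0.12.

O7 is the oxygen of the nitroso group, a terminal atom bonded to N3 alone, and in the calculation among the labelled atoms O7 has become more negative by 0.16 e on the way to the transition state, more than any other. In the drawing O7 sits next to the bond C4-N3, one atom away from its nitrogen end, and it is no neighbour of either end of C4-C9.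

Most of the shift in charge on the labelled atoms is done by the transition state.

Once more in the order reactant end of the path, transition state, product end, the bonds that change have these Wiberg orders (IAO basis, at B3LYP-D3(BJ)/def2-SVP): C4-N3 0.02, 0.32, 0.84; C4-C9 0.98, 0.31, 0.00; N3-O7 1.78, 1.42, 1.21; C9-N3 1.11, 1.46, 1.59.

C4-C9 is the single bond that joins the amidine carbon to the vinylic carbon, and C4-N3 is the link from that same amidine carbon to the nitroso nitrogen. C4, C9 and N3 make up the three-membered ring of the transition state, with O7 outside it. At that point among the bonds that form or break the one furthest along at the transition state is C4-C9, which breaks, at 69% of its change in bond order; the one least far along is C4-N3, which forms, at 37%.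

The synchronicity at the transition state is 0.69: it is counted only over the bonds that form or break (C4-N3 and C4-C9), not over those that only change their order, and 1 would mean that all of them have gone through the same share of their change in bond order.

In the mode that belongs to the single imaginary frequency of 608i cm-1 at the transition state, C4-C9 has the largest share of the stretching of the two forming and breaking bonds: 66%.

For the passage of the amidine carbon C4 from carbon to nitrogen the calculation gives a 66.3 kcal/mol barrier in electronic energy above the minimum at the reactant end of the path at ωB97M-V/def2-TZVP//B3LYP-D3(BJ)/def2-SVP in the gas phase.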